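Start with what hangs on the reacting atoms in `O=[C:6]=[C:9](Oc1ccccc1)/[CH:3]=[CH:5]\[CH:4]=[CH2:2]>>O=[C:6]1[CH2:2][CH:4]=[CH:5][CH:3]=[C:9]1Oc1ccccc1`. At one end of the chain sits the ketene unit: C6 is doubly bonded to its oxygen and doubly bonded to C9, and it bears no other group. C9 carries the phenoxy group, and its remaining bond goes to C3. From there the chain runs through C3 and C5, each with one hydrogen and joined by a double bond drawn cis, to C4, which also has one hydrogen. It ends at C2, a methylene end doubly bonded to C4. The cis double bond places C9 and C4 on the same side of C3-C5. That gives six carbons in a row, with the ketene carbon at one end and the methylene carbon at the other.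

Now look at the other side of the arrow. The product `O=[C:6]1[CH2:2][CH:4]=[CH:5][CH:3]=[C:9]1Oc1ccccc1` has a new six-membered carbon ring, closed by joining C6 to C2. One bond forms, C6-C2, and no bond breaks. No hydrogen moves either: C2 starts with two hydrogens and keeps them as a ring methylene. Walk round the chain and each double bond shifts by one place. C6-C9 drops to a single bond, which leaves C6 as a plain ketone carbonyl. C9-C3 rises to a double bond, C3-C5 drops to a single bond, C5-C4 rises to a double bond and C4-C2 drops to a single bond. So a ketene and a diene go in, and a ring ketone with two ring double bonds comes out. How high is the barrier to this ring closure?

Energies are electronic, at B3LYP-D3(BJ)/def2-SVP; the barrier is counted from the minimum at the reactant end of the path; each number in a solvent rests on single points at the gas-phase geometries and is set against the gas phase; 0.5 kcal/mol or less counts as about the same. The ring closure comes out with a barrier of 2.5 kcal/mol in the gas phase. For acetonitrile, the conductor-like model lowers the barrier by 0.7 kcal/mol; SMD lowers it by 1.0 kcal/mol. The phenoxy group stays on C9 from start to finish, and its own ring takes no part in the bond changes. For toluene, the conductor-like model lowers the barrier by 0.3 kcal/mol; SMD lowers it by 0.6 kcal/mol: the first counts as about the same as in the gas phase. Acetonitrile and toluene leave the barrier about where the other does, 0.4 kcal/mol apart, both in the conductor-like model. By charge is meant the IAO charge. The labelled atoms are the six chain carbons C6, C9, C3, C5, C4 and C2 as drawn, where C6-C2 forms, C9-C3 and C5-C4 rise to double bonds, and C6-C9, C3-C5 and C4-C2 drop to single bonds. Signs aside, the labelled atoms bear about as much charge at the transition state as at the reactant end of the path. Take 100 steps computed alike whose labelled atoms bear about as much charge, signs aside, at the transition state: acetonitrile in the conductor-like model lowers the barrier in 51 of them, leaves it about the same in 33 and raises it in 16; this step is among the 51 with the lower barrier; in SMD acetonitrile lowers this step's barrier.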